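Notes to self on the amino shift in `N=C=NC(N)=O`, going to `[H]/N=C(/N)N=C=O`. Labelled, the step is `N=[C:3]=[N:1][C:6](=O)[NH2:9]>>[H]/N=[C:3](\[N:1]=[C:6]=O)[NH2:9]`.

The forecaster's first thought on seeing the structures was that an amino group would walk from one carbon to another across a bridging nitrogen. What the drawing itself says: N9 sits on the carbonyl carbon C6, C6 is joined to N1, and N1 is joined to the cumulene carbon C3. N9-C3 forms and C6-N9 breaks. The reacting atoms C3, N1, C6 and N9 make a ring of four atoms at the transition state. On the product side N1 and C6 belong to an isocyanate group, and N9 sits on C3 next to the imine nitrogen.

Now the forecaster's reasoning, kept short. The forecaster pictured the step as an addition and elimination inside one molecule, in which the lone pair on N9 would attack C3 and the old bond to C6 would then be let go. The forecaster judged C3 to be a good electrophile and N9 a decent nucleophile, and it reasoned that this pairing should help the barrier. Against that, the forecaster argued that the small ring would give poor orbital alignment. It thought as well that the delocalisation of the N9 lone pair into the carbonyl group would have to be given up on the way. Weighing these, the forecaster expected a barrier typical of four-centre shifts of heteroatom groups, but below what it would assign to a shift with no lone pair to push.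

On the energy balance, the forecaster reasoned that trading the two functional groups of the reactant for the two of the product should leave the two sides close in stability. From that the forecaster concluded that the transition state would be central. For the geometry, the forecaster pictured both partial bonds at roughly the midpoint of their change. It expected the breaking bond to be clearly stretched, and it expected the forming bond to be the shorter of the two because the nucleophile should engage the cumulene carbon early.

On to the calculation, geometry to begin with. The optimised saddle point has N9-C3 at 1.89 Å at the transition state. The forecast of 1.70 Å for N9-C3 came out 0.19 Å too short. For reference, the finished bond is N9-C3 at 1.38 Å at the product end of the path.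

The other bond starts as C6-N9 at 1.36 Å at the reactant end of the path. At the saddle point the calculation finds C6-N9 at 1.52 Å at the transition state. On this distance, the forecast of 1.80 Å for C6-N9 came out 0.28 Å too long.

The vibration that carries the molecule over the top has a single imaginary frequency of 417i cm-1. Within that mode, N9-C3 makes up 95% of the stretching of the two forming and breaking bonds in the imaginary mode.

Convention for what comes next: bond orders are Wiberg bond orders in the IAO basis and charges are IAO charges, at B3LYP-D3(BJ)/def2-SVP. The ring bonds at the saddle point are N9-C3 with a bond order of 0.45 at the transition state and C6-N9 with a bond order of 0.83. The two bonds through N1 come as N1-C3 with a bond order of 1.41 and C6-N1 with a bond order of 1.21. Turned into progress, N9-C3 stands at 38% of its change in bond order, and C6-N9 stands at 31% of its change in bond order. Averaging the pair, the two forming and breaking bonds have made 35% of their change in bond order on average. The same analysis gives a synchronicity of 0.90 at the transition state. As to the shape of the whole path, the path runs in two stages through a single transition state, with no minimum between them. Regarding where the saddle point lies, the blind forecast that the transition state would be central does not hold: the saddle point is early.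

Charges on the migrating nitrogen, for my own reference: a charge of -0.48 e on N9 at the reactant end of the path, then a charge of -0.45 e on N9 at the transition state.

Energies. Convention, stated once: unless something else is named, an energy here is an electronic energy at M06-2X/def2-TZVP on geometries from B3LYP-D3(BJ)/def2-SVP in the gas phase, and a barrier is counted from the minimum at the reactant end of the path. The two ends of the path are linked by a -0.8 kcal/mol reaction energy in electronic energy between the minima at the two ends of the path at M06-2X/def2-TZVP//B3LYP-D3(BJ)/def2-SVP in the gas phase. Getting over the top costs a 37.6 kcal/mol barrier in electronic energy above the minimum at the reactant end of the path at M06-2X/def2-TZVP//B3LYP-D3(BJ)/def2-SVP in the gas phase. The blind forecast of 33.0 kcal/mol for the barrier in electronic energy above the minimum at the reactant end of the path at M06-2X/def2-TZVP//B3LYP-D3(BJ)/def2-SVP in the gas phase came out 4.6 kcal/mol too low.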